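The forecaster could see the structures, the bonds that change, the level and the medium. It could see no number of the calculation.

The step as drawn is `C[N:6]([C:8](c1ccco1)=[O:4])[SiH:1](C)C>>C/[N:6]=[C:8](\c1ccco1)[O:4][SiH:1](C)C`.

As drawn, from left to right, this step is a 1,3-shift of a silyl group from nitrogen to oxygen.

What do the drawings show? In the reactant Si1 is bonded to N6, and it also bears two methyl groups and a hydrogen. N6 carries a methyl group and is bonded to C8. C8 bears the furyl ring and a double bond to O4. In the same step Si1-O4 forms and Si1-N6 breaks, while N6-C8 rises to a double bond and C8-O4 drops to a single bond.

What should such a step look like from the structures alone? The forecaster pictured one concerted step with silicon bound to N6 and O4 at once. It reasoned that silicon should tolerate such a pentacoordinate arrangement well. The forecaster thought the furyl ring would conjugate with the carbonyl group in the reactant and with the carbon-nitrogen double bond in the product. It concluded that the two ends should be roughly balanced. The forecaster inferred that the transition state should lie midway between the two minima. The forecaster guessed one figure for the barrier and one length for each of the two bonds at silicon. Si1-N6 was expected to be stretched, and Si1-O4 was expected to be a little shorter than Si1-N6.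

What do the bonds at silicon measure? The reactant minimum has Si1-N6 measuring 1.81 Å at the reactant end of the path. The optimised saddle point has Si1-N6 measuring 2.02 Å at the transition state. The forecast of 2.05 Å for Si1-N6 is 0.03 Å longer than the calculated value and counts as a hit.

On the oxygen side, the saddle point has Si1-O4 measuring 1.99 Å. The forecast of 1.95 Å for Si1-O4 is 0.04 Å shorter than the calculated value and counts as a hit. The product minimum has Si1-O4 measuring 1.72 Å at the product end of the path.

How high is the climb? The level is ωB97M-V/def2-TZVP//B3LYP-D3(BJ)/def2-SVP in the gas phase and the energies are given in electronic energy, unless something else is named; a barrier is counted from the minimum at the reactant end of the path. Comparing the two ends, the calculation arrives at a reaction energy of 1.4 kcal/mol in electronic energy between the minima at the two ends of the path at ωB97M-V/def2-TZVP//B3LYP-D3(BJ)/def2-SVP in the gas phase. The climb out of the reactant minimum is a barrier in electronic energy above the minimum at the reactant end of the path at ωB97M-V/def2-TZVP//B3LYP-D3(BJ)/def2-SVP in the gas phase that comes to 12.4 kcal/mol. The blind forecast of 26.0 kcal/mol for the barrier in electronic energy above the minimum at the reactant end of the path at ωB97M-V/def2-TZVP//B3LYP-D3(BJ)/def2-SVP in the gas phase lies 13.6 kcal/mol over the calculated value.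

The last question concerns the look of the transition state. Charges are IAO charges and bond orders are Wiberg bond orders in the IAO basis, at B3LYP-D3(BJ)/def2-SVP. At silicon the saddle point shows a bond order of 0.41 for Si1-O4 at the transition state and a bond order of 0.47 for Si1-N6. Around C8 the same structure shows a bond order of 1.48 for N6-C8 and a bond order of 1.29 for C8-O4.

The charges come next, each beside its value in the reactant. Silicon has 1.05 e on Si1 at the reactant end of the path and 1.08 e on Si1 at the transition state. The nitrogen has -0.43 e on N6 at the reactant end of the path and -0.36 e on N6 at the transition state. The oxygen has -0.51 e on O4 at the reactant end of the path and -0.53 e on O4 at the transition state.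

How far has each bond at silicon come? Si1-O4 has covered 54% of the way to its product bond order, and Si1-N6 has covered 41% of the way to its product bond order. The two forming and breaking bonds have made 48% of their change in bond order on average. The blind forecast that the transition state would be central holds: this is a central transition state.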